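`[H]/N=[CH:5]/[C:7](C)=[CH:1]\N`

Question: how does H5 travel from C5 to C1 in `[H]/N=[CH:5]/[C:7](C)=[CH:1]\N`, where along the path does the transition state lie, and how high is the barrier?

Start with what the drawn structure shows. C5 is the carbon of an imine: it is doubly bonded to a nitrogen that bears one hydrogen, it carries H5, and it is singly bonded to C7. C7 carries a methyl group and is doubly bonded to C1. C1 bears one hydrogen and an amino group. In the product `C[C:7]([CH2:1]N)=[C:5]=N` the former H5 stands on C1, which has become a saturated carbon with the amino group still attached, and C5 is doubly bonded on both sides, to nitrogen and to C7. Reading the two drawings against each other, C5-H5 breaks and C1-H5 forms. C7-C5 rises to a double bond, and C7-C1 drops to a single bond. The hydrogen crosses over C7, so the reacting atoms C5, C7, C1 and H5 close a ring of four atoms at the transition state.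

What would one expect from this alone? The forecaster reasoned that a hydrogen bridging two carbons separated by one atom could not overlap with both of them at once, so that the shift should be costly. It thought that the amino group on C1 would make that carbon more willing to take up the hydrogen, and that the imine nitrogen would help the cumulated system as it develops. The methyl group was thought to be a spectator. The forecaster concluded that the two nitrogen groups would take something off the cost. The hydrogen should sit roughly midway between the two carbons at the transition state, so the forecaster expected the two bonds to hydrogen to change together. It reasoned that the transition state would be central, and it expected a single stage with no intermediate.

Now the calculation, followed from the reactant end. Two conventions apply throughout: what follows is electronic energy at B3LYP-D3(BJ)/def2-SVP in the gas phase wherever nothing else is named, with each barrier counted from the minimum at the reactant end of the path, and charges are IAO charges and bond orders are Wiberg bond orders in the IAO basis.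

Look at H5 and its two carbon partners near the start of the stretch: 8% into the stretch of the path in which the bonds change, the electronic energy at B3LYP-D3(BJ)/def2-SVP in the gas phase stands at 63.8 kcal/mol above the minimum at the reactant end of the path; C1-H5 is 1.95 Å long (bond order 0.06), C5-H5 is 1.14 Å long (0.86).

The next thing to locate is the top of the path, and the transition state lies at 46% of the stretch of the path in which the bonds change. On that location, the blind forecast that the transition state would be central holds: judged by how far the bond changes have come, the transition state is central.

The climb to this point comes out as a 75.9 kcal/mol barrier in electronic energy above the minimum at the reactant end of the path at B3LYP-D3(BJ)/def2-SVP in the gas phase. A second level on the same geometries gives a 79.5 kcal/mol barrier in electronic energy above the minimum at the reactant end of the path at ωB97M-V/def2-TZVP//B3LYP-D3(BJ)/def2-SVP in the gas phase. For the height, the blind forecast of 52.0 kcal/mol for the barrier in electronic energy above the minimum at the reactant end of the path at B3LYP-D3(BJ)/def2-SVP in the gas phase lies 23.9 kcal/mol under the calculated value.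

Beyond the top, look again at where H5 stands between C5 and C1: 75% into the stretch of the path in which the bonds change, the electronic energy at B3LYP-D3(BJ)/def2-SVP in the gas phase stands at 61.4 kcal/mol above the minimum at the reactant end of the path; C1-H5 is 1.26 Å long (bond order 0.75), C5-H5 is 1.65 Å long (0.15).

How do the two bonds to hydrogen share the path? C5-H5 reaches half of its change at 50% of the stretch of the path in which the bonds change, and C1-H5 reaches half of its change at 54% of that stretch. The blind forecast that the two bonds would change together along the path holds: along the path C5-H5 and C1-H5 change together.

There remains the form of the path as a whole: the forecast that the path would run in one stage holds: the path has a single stage.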